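The forecaster had before it only the drawn structures, the list of bonds that change, and the statement of what was asked; no energy, no distance and no bond order of the calculation was available to it. The reaction is `C=[C:6](/[N:9]=[N:3]/N)[OH:5]>>C=[C:6]=[N:9][N:3](N)[OH:5]`. In the reactant `C=[C:6]([OH:5])/[N:9]=[N:3]/N` a hydroxyl group sits on C6, a carbon that also carries a terminal methylene group and is bonded to N9. N9 is doubly bonded to N3, and N3 bears an amino group. In the product `C=[C:6]=[N:9][N:3](N)[OH:5]` the hydroxyl oxygen O5 stands on N3. Read off the drawings, O5-N3 forms and C6-O5 breaks. N9-N3 drops to a single bond, and C6-N9 rises to a double bond. The atoms C6, N9, N3 and O5 make up the ring of four atoms at the transition state.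

The forecaster reasoned that a hydroxyl group shifting across a three-atom backbone through so small a ring would have no easy thermal route. It reasoned that the oxygen would have to carry partial negative charge while the backbone would carry partial positive charge. The amino group on N3 was thought to ease that positive charge by donation from its lone pair. The cumulated carbon end was expected to offer no particular help. The forecaster concluded that the barrier should be high. Both partial bonds to oxygen were expected to be long and roughly equal at the saddle point. The forming bond was expected to be slightly the shorter of the two, since the forecaster thought nitrogen-oxygen single bonds to be shorter than carbon-oxygen ones, which is mistaken for bonds of these kinds: a hydroxylamine's N-O bond is longer than an enol's C-O bond. The forecaster inferred that near-equal partial bonds should go with a central transition state.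

Geometry comes first among the computed results. In the optimised structures the breaking bond starts from C6-O5 at 1.36 Å at the reactant end of the path, and the saddle point has C6-O5 at 1.96 Å at the transition state. For this distance, the forecast of 1.93 Å for C6-O5 was 0.03 Å too short, which counts as a hit. The new bond, which ends as O5-N3 at 1.45 Å at the product end of the path, is found as O5-N3 at 1.90 Å at the transition state. The forecast of 1.88 Å for O5-N3 was 0.02 Å too short, which counts as a hit.

The energy of the saddle point needs a convention, and throughout, energies are given in electronic energy at ωB97M-V/def2-TZVP//B3LYP-D3(BJ)/def2-SVP in the gas phase, unless something else is named, and a barrier is counted from the minimum at the reactant end of the path. Three functionals were applied to the same geometries: the barrier in electronic energy above the minimum at the reactant end of the path in the gas phase, always with the saddle point and the minima on both sides as optimised at B3LYP-D3(BJ)/def2-SVP, comes to 82.4 kcal/mol at B3LYP-D3(BJ)/def2-SVP, 89.3 kcal/mol at M06-2X/def2-TZVP and 84.0 kcal/mol at ωB97M-V/def2-TZVP. On the height of the climb, the blind forecast of 48.0 kcal/mol for the barrier in electronic energy above the minimum at the reactant end of the path at ωB97M-V/def2-TZVP//B3LYP-D3(BJ)/def2-SVP in the gas phase was 36.0 kcal/mol too low. The product minimum is reached with a 52.6 kcal/mol reaction energy in electronic energy between the minima at the two ends of the path at ωB97M-V/def2-TZVP//B3LYP-D3(BJ)/def2-SVP in the gas phase.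

The electronic structure at the saddle point is the remaining question; here bond orders are Wiberg bond orders in the IAO basis and charges are IAO charges, at B3LYP-D3(BJ)/def2-SVP. The ring shows a bond order of 0.49 for O5-N3 at the transition state and a bond order of 0.36 for C6-O5. The backbone has a bond order of 1.09 for N9-N3 and a bond order of 1.67 for C6-N9. In terms of progress, O5-N3 has made 54% of its change in bond order, and C6-O5 has made 67% of its change in bond order. The calculation further finds that along the path the bonds change in one stage, and that the two forming and breaking bonds have made 60% of their change in bond order on average at the transition state. Regarding the place of the saddle point on the path, the blind forecast that the transition state would be central does not hold: the transition state is late.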